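`O=c1o[cH:9][cH:5][cH:2][cH:1]1.C1CC1[CH:7]=[CH2:3]>>O=C1O[C@@H:9]2[CH:5]=[CH:2][C@H:1]1[C@@H:7](C1CC1)[CH2:3]2`

`O=c1o[cH:9][cH:5][cH:2][cH:1]1.C[Se][CH:7]=[CH2:3]>>C[Se][C@H:7]1[C@@H:1]2C(=O)O[C@@H:9]([CH:5]=[CH:2]2)[CH2:3]1`

The two reactions drawn here belong to one class: read from left to right, each is a Diels-Alder reaction of a 2-pyrone with an alkene.

What stays the same in both reactions is the pyrone, a six-membered ring that holds one oxygen with a carbonyl carbon next to it. Its other four ring atoms are carbons that run C1, C2, C5, C9 around the ring; C1 is bonded to the carbonyl carbon and C9 to the ring oxygen. The partner in each case is an alkene with one group on it, C7 being doubly bonded to the methylene end C3. Two bonds form in each reaction: C1-C7 and C9-C3. C1-C2, C5-C9 and C7-C3 each drop to a single bond, and C2-C5 rises to a double bond. The changed group stands on C7, an atom that gains a bond. The cyclopropyl member carries a cyclopropyl ring there, joined through one of its carbons; the methylseleno member carries a selenium atom bonded to C7 and to a methyl group. Each product is a bridged bicyclic lactone with C1 and C9 as bridgeheads, linked by the ester unit, by C2-C5 and by C7-C3. The group remains on C7, next to the bridgehead C1.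

All barriers here are electronic energies in the gas phase; no structure is optimised anew for either level: the geometries are those of B3LYP-D3(BJ)/def2-SVP; both members' barriers are counted from the separated molecules; no lower barrier is named where the two lie within 1.0 kcal/mol.

The cyclopropyl member comes to a barrier of 16.4 kcal/mol at B3LYP-D3(BJ)/def2-SVP, the methylseleno member to one of 15.2 kcal/mol: the methylseleno member has the lower one, by 1.2 kcal/mol.

At B3LYP-D3(BJ)/def2-TZVP, the cyclopropyl member has a barrier of 19.9 kcal/mol and the methylseleno member one of 18.5 kcal/mol; between the two lies a gap of 1.4 kcal/mol, the methylseleno member being the lower.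

The cyclopropyl member's barrier moves by +3.5 kcal/mol from B3LYP-D3(BJ)/def2-SVP to B3LYP-D3(BJ)/def2-TZVP, the methylseleno member's by +3.3 kcal/mol: the gap (the methylseleno member's barrier less the cyclopropyl member's) goes from -1.2 kcal/mol to -1.4 kcal/mol and so moves by 0.2 kcal/mol.

With 178 pairs of 125 reactions of this class counted, barriers move by 4.0 kcal/mol in the median, gaps by 0.4 kcal/mol, each taken without its sign; in eight of ten pairs the gap moves by 0.9 kcal/mol at most; the order that is called at B3LYP-D3(BJ)/def2-SVP, in 128 pairs, stands at B3LYP-D3(BJ)/def2-TZVP in 116, is turned round in 1 and is too close to call in 11; this pair is one of those counted.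

If a further pair of this class is in question, the gap at B3LYP-D3(BJ)/def2-TZVP is estimated as the gap at B3LYP-D3(BJ)/def2-SVP, plus or minus 0.9 kcal/mol in eight cases of ten; the barriers themselves move at least twice as far: 4.0 kcal/mol in the median against 0.4 kcal/mol; what is counted is how the change of level carries through a pair, not the error of either level.

Here the gap moves by 0.2 kcal/mol and so lies within the 0.9 kcal/mol that eight of ten keep; the pair's order holds: the methylseleno member has the lower barrier at B3LYP-D3(BJ)/def2-SVP and at B3LYP-D3(BJ)/def2-TZVP.

How often such an estimate holds was counted on some computed cases of the class; for further cases it may hold less often.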